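Which bonds change when this pyrone meets this alkyne, and what sits at the atoms that react?

Start from the drawing, with the reacting atoms labelled: `O=c1o[cH:9][c:4](C(F)(F)F)[cH:1][cH:7]1.c1coc([C:5]#[CH:8])n1>>O=C1O[C@H:9]2[C:4](C(F)(F)F)=[CH:1][C@@H:7]1[C:5](c1ncco1)=[CH:8]2`. As drawn, from left to right, this step is a Diels-Alder reaction of a 2-pyrone with an alkyne.

In the pyrone `O=c1[cH:7][cH:1][c:4](C(F)(F)F)[cH:9]o1`, four ring carbons carry labels. C9 is bonded to the ring oxygen and bears one hydrogen. C7 is bonded to the carbonyl carbon and also bears one hydrogen. Between these two lie C4 and C1: C4 stands next to C9 and bears the trifluoromethyl group, and C1 stands next to C7 and bears a hydrogen. The ring oxygen and the carbonyl carbon link C9 to C7 along the other side of the ring.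

The alkyne `[CH:8]#[C:5]c1ncco1` has two alkyne carbons. C5 carries an oxazole ring, attached through the ring carbon that lies between that ring's oxygen and nitrogen. C8 is the terminal carbon and bears a hydrogen.

Now read across the arrow. Two bonds form: C7-C5 and C9-C8. The carbon with the oxazole ring therefore attaches to the pyrone carbon beside the carbonyl group, and the terminal carbon attaches to the pyrone carbon beside the ring oxygen. C5-C8 drops to a double bond. In the old pyrone ring, C4-C9 drops to a single bond, C7-C1 drops to a single bond, and C1-C4 rises to a double bond.

The product is bicyclic: it holds a new six-membered carbon ring, bridged by the oxygen and the carbonyl carbon of the old pyrone. C9 now bears C8 beside its oxygen, and C7 bears C5 beside its carbonyl carbon.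

Both barriers count from the separated molecules, at B3LYP-D3(BJ)/def2-SVP in the gas phase, with geometries and harmonic frequencies of that level; in this class two molecules meet at the saddle point. Added here is the change in zero-point energy, the energy that a molecule's vibrations keep even at absolute zero. The barrier goes from 15.7 kcal/mol in electronic energy to 16.4 kcal/mol with zero-point energy: by +0.7 kcal/mol. In the 157 reactions counted for this class the median correction is +0.7 kcal/mol, four in five from +0.5 kcal/mol to +1.0 kcal/mol. What to try on a further reaction of the class: add 0.7 kcal/mol, allow a margin of 0.3 kcal/mol; at least four cases in five stayed inside that. 15.7 kcal/mol plus 0.7 kcal/mol makes 16.4 kcal/mol; computed: 16.4 kcal/mol; the gap, 0.0 kcal/mol, lies inside the margin.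

How often such an estimate holds was counted on some computed cases of the class; for further cases it may hold less often.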